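In the reaction `Cl[C:8]#[N+:5][O-:6].CC[C:1](C)=[CH2:3]>>CC[C@:1]1(C)[O:6][N:5]=[C:8](Cl)[CH2:3]1`, which bonds change, and how high is the barrier of this step?

The ring of atoms in which the bonds change has five members at the saddle point: C1, C3, C8, N5 and O6. Three of these atoms come from the nitrile oxide `[O-][N+]#CCl` and two from the alkene `C=C(C)CC`.

Take the nitrile oxide as drawn. C8 carries the chlorine atom and a triple bond to N5, N5 bears a positive formal charge, and O6, joined to N5 by a single bond, bears a negative one. The chain therefore has two ends that can take up a new partner, C8 and O6.

Now take the alkene as drawn. Its double bond joins C3, a methylene end with two hydrogen atoms, to C1, which carries a methyl group and an ethyl group. This gives two further ends, C3 and C1.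

The labels of the product pair these ends off: C8 goes to the methylene end and O6 goes to the carbon with the two alkyl groups. C8-C3 is a new bond, and O6-C1 is a new bond. C8-N5 drops to a double bond, and C3-C1 drops to a single bond.

A count of the bonds at each atom of the product closes the account. C8 keeps its chlorine atom and has a double bond to N5 and a single bond to C3. N5 is joined to C8 and O6 and bears no formal charge. O6 has two single bonds, to N5 and C1. C3 keeps its two hydrogen atoms.

C1 now carries four different groups: the methyl group, the ethyl group, O6 and C3. It is a stereocentre in the product as drawn. No hydrogen atom moves and no atom leaves. The product has a five-membered ring, with O6, N5, C8, C3 and C1 in turn around it.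

Energies are electronic, at B3LYP-D3(BJ)/def2-SVP; the barrier is counted from the complex of the two partners; each number in a solvent rests on single points at the gas-phase geometries and is set against the gas phase; 0.5 kcal/mol or less counts as about the same. For this step the calculation finds a barrier of 9.5 kcal/mol in the gas phase. The conductor-like model raises the barrier by 0.6 kcal/mol in acetonitrile and raises it by 0.3 kcal/mol in toluene: the second counts as about the same as in the gas phase. SMD leaves the barrier unchanged to the tenth of a kcal/mol in acetonitrile and leaves it unchanged to the tenth of a kcal/mol in toluene: both count as about the same as in the gas phase. Between the conductor-like model and SMD the barrier differs most for acetonitrile: by 0.6 kcal/mol, SMD's being the lower. The charges are IAO charges. The labelled atoms are C1 and C3 of the alkene and C8, N5 and O6 of the nitrile oxide; at them C8-C3 and O6-C1 form, C8-N5 drops to a double bond and C3-C1 drops to a single bond. The labelled atoms bear 0.13 e less charge, whatever its sign, at the transition state than at the reactant end of the path. Take 100 steps computed alike whose labelled atoms bear over 0.10 e less charge, signs aside, at the transition state: acetonitrile in the conductor-like model lowers the barrier in 31 of them, leaves it about the same in 36 and raises it in 33; this step is among the 33 with the higher barrier; in SMD acetonitrile leaves this step's barrier about the same.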